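Start with the groups around the reacting atoms in `C[N+:1](C)([C@@H:6](c1ccccc1Cl)[CH:4]=[CH2:8])[O-:7]>>C[N:1](C)[O:7][CH2:8]/[CH:4]=[CH:6]\c1ccccc1Cl`. As drawn, from left to right, this step is a [2,3]-Meisenheimer rearrangement of an allylic amine oxide.

On the left, the amine oxide has a formal plus charge on N1 and a formal minus charge on O7, and N1 carries two methyl groups beside its bond to C6. C6 is a stereocentre as drawn. It is both a benzylic and an allylic carbon: it bears an aryl ring with chlorine on the ring position ortho to the point of attachment, and it is joined to a vinyl group made up of C4 and the methylene end C8. On the right stands a neutral, open-chain hydroxylamine ether with no formal charges on N1 or O7.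

The new bond on the product side is C8-O7, which puts the oxygen on the methylene end of the former vinyl group. C6-N1 breaks, and the aryl-bearing carbon comes away from the nitrogen. In the carbon chain, C4-C6 rises to a double bond and C8-C4 drops to a single bond. C6 is an alkene carbon in the product, with its stereocentre gone. On the new double bond, the aryl ring on C6 and the methylene carbon C8 on C4 stand cis to each other as drawn.

Throughout this class one molecule becomes another; for both reaction energies the reactant side's energy is taken off the product side's: a difference between the reactant and the product, each at its lowest located minimum; the geometries, the harmonic frequencies and the energies all come from one level, B3LYP-D3(BJ)/def2-SVP in the gas phase. The electronic reaction energy of this step, -17.0 kcal/mol, becomes -16.8 kcal/mol with zero-point energy: the correction amounts to +0.2 kcal/mol. Every vibration keeps some energy even at absolute zero, its zero-point energy; as many molecules leave as entered, and what changes is how stiff the vibrations are. Over 14,077 computed steps of every class in which one molecule becomes another (up to 26 non-hydrogen atoms), 0.0 kcal/mol is the median correction, and from -0.9 kcal/mol to +1.8 kcal/mol lie four in five; for a step whose class is not counted, that gives: the electronic reaction energy as it stands, margin 1.8 kcal/mol. Set apart as this class, 33 counted steps show a median correction of -0.7 kcal/mol, with -1.0 kcal/mol to -0.1 kcal/mol for four in five; the step told here stands over that range. On a further step of the class the estimate of the reaction energy with zero-point energy is its electronic reaction energy less 0.7 kcal/mol, give or take 0.6 kcal/mol, that range's farthest reach from its median; what the margin covers is the correction's spread, not the error of a reaction energy. Here the rule by the count of molecules leaves -17.0 kcal/mol as it stands, and the calculation gives -16.8 kcal/mol: a gap of 0.2 kcal/mol, inside that rule's margin of 1.8 kcal/mol. Worked with the class's median, -17.0 kcal/mol less 0.7 kcal/mol comes to -17.7 kcal/mol, 0.9 kcal/mol from the computed -16.8 kcal/mol, outside the class's margin of 0.6 kcal/mol; the nearer estimate is the coarser one.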